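Here is the step on the board, and we take it slowly: `Br[C:3]([CH:8]=[CH2:6])=[CH2:1].Cc1ccc(C[CH:4]=[O:9])cc1>>Cc1ccc(C[C@H:4]2[CH2:6][CH:8]=[C:3](Br)[CH2:1][O:9]2)cc1`. The forecaster thought first of the carbonyl group as the two-atom part of a ring closure, with the brominated chain bringing four carbons.

The step drawn here, read from left to right, is a hetero-Diels-Alder reaction of a diene with a heterodienophile. Partner A is `[CH2:6]=[CH:8][C:3](=[CH2:1])Br`, which bears C1, C3, C6 and C8, and partner B is `Cc1ccc(C[CH:4]=[O:9])cc1`, which bears C4 and O9.

We can read the rest off the drawing. C1 must join O9 and C6 must join C4, and that closes a six-membered ring holding one oxygen, with the bromine staying on C3. In that ring C8-C3 rises to a double bond, while C6-C8 and C3-C1 drop to single bonds. C4-O9 drops to a single bond as well.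

Now let us follow the forecaster's line toward the new bonds. The forecaster pictured C1 and C6 as the nucleophilic ends of the chain, and it reasoned that C4 would be the electrophilic carbon of the carbonyl group. The forecaster reasoned that a carbon-oxygen bond would be shorter by nature than a carbon-carbon bond, and it concluded that the two forming distances would end up close, with C1-O9 the shorter. The forecaster judged that an uncatalysed step between a simple aldehyde and a simple diene would be demanding. It reasoned that the carbonyl group would be only weakly activated, and it inferred a figure for the barrier from that. The forecaster expected a transition state near the midpoint of the change. It pictured both forming bonds stretched beyond their final lengths yet clearly bonding, and it concluded that the transition state would be central.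

Let us turn to the calculation and look at the saddle point, which has a single imaginary frequency of 552i cm-1. The path has a single stage.

We take the two new bonds one at a time. At the carbon end the optimised structure shows C6-C4 at 2.07 Å at the transition state. The forecast of 2.15 Å for C6-C4 proved 0.08 Å too long, which counts as a hit. The oxygen end comes to C1-O9 at 2.01 Å. The forecast of 2.05 Å for C1-O9 proved 0.04 Å too long, which counts as a hit. For scale we write the finished ring beside them, with C6-C4 at 1.53 Å at the product end of the path and C1-O9 at 1.41 Å.

Lengths of two different kinds of bond are hard to set side by side, so we want a second measure on the board. The charges are IAO charges and the bond orders are of Wiberg's kind, in the IAO basis, at B3LYP-D3(BJ)/def2-SVP. The forming pair shows a C6-C4 bond order of 0.46 at the transition state and a C1-O9 bond order of 0.37. Along the chain we read a C8-C3 bond order of 1.40, a C6-C8 bond order of 1.43 and a C3-C1 bond order of 1.45. The carbonyl bond stands at a C4-O9 bond order of 1.44.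

How far have the new bonds come on the way to the ring? Here C6-C4 has covered 46% of the way to its product bond order, and C1-O9 has covered 38% of the way to its product bond order. On average the two forming bonds stand at 42% of their change in bond order. The blind forecast that the transition state would be central holds: this is a central transition state.

That leaves the energy, and we begin with the convention. Here the level is ωB97M-V/def2-TZVP//B3LYP-D3(BJ)/def2-SVP in the gas phase, energies are told in electronic energy and a barrier is measured from the separated molecules, save where something else is named. Partner A needs 26.5 kcal/mol of electronic energy to distort partner A into its transition-state shape at B3LYP-D3(BJ)/def2-SVP in the gas phase. Partner B needs 14.4 kcal/mol of electronic energy to distort partner B into its transition-state shape at B3LYP-D3(BJ)/def2-SVP in the gas phase. Once the two meet, there is an electronic interaction energy of -21.2 kcal/mol between the two distorted partners at the transition state at B3LYP-D3(BJ)/def2-SVP in the gas phase. For the step as a whole we write down a reaction energy of -28.9 kcal/mol between the separate, relaxed molecules of the two sides, in electronic energy at ωB97M-V/def2-TZVP//B3LYP-D3(BJ)/def2-SVP in the gas phase.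

Now the climb itself. It comes out first as a barrier of 19.6 kcal/mol above the separated molecules, in electronic energy at B3LYP-D3(BJ)/def2-SVP in the gas phase. Our working value is a barrier of 26.0 kcal/mol above the separated molecules, in electronic energy at ωB97M-V/def2-TZVP//B3LYP-D3(BJ)/def2-SVP in the gas phase. The blind forecast of 26.0 kcal/mol for the barrier in electronic energy above the separated molecules at ωB97M-V/def2-TZVP//B3LYP-D3(BJ)/def2-SVP in the gas phase proved exactly right, which counts as a hit.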